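`C/[N:6]=[N+:4](\C)[N-:2]C(=O)C(F)(F)F.C1CC1[CH:5]=[CH2:7]>>C[N:6]1[N:4](C)[N:2](C(=O)C(F)(F)F)[CH2:7][C@@H:5]1C1CC1`

`C/[N:6]=[N+:4](\C)[N-:2]C(=O)C(F)(F)F.C[CH:5]=[CH2:7]>>C[N:6]1[N:4](C)[N:2](C(=O)C(F)(F)F)[CH2:7][C@@H:5]1C`

The pair shown is made of two reactions of a single class: each time, from left to right as drawn, a 1,3-dipolar cycloaddition of an azimine to an alkene.

The cyclopropyl member and the methyl member share one azimine on the left-hand side: a chain of three nitrogen atoms in which N6 carries a methyl group and is joined by a double bond to N4, N4 carries a methyl group and the formal positive charge, and N2, joined to N4 by a single bond, carries the formal negative charge and the trifluoroacetyl group. Beside it stands an alkene in which a double bond joins C5 to the methylene end C7. The right-hand side of each reaction is a single molecule, a saturated five-membered ring of N6, N4, N2, C7 and C5, and the formal charges are gone from it. This ring has two bonds that the left-hand side has not: N6-C5 and N2-C7. As drawn, no connection between atoms is lost outright; N6-N4 drops to a single bond, and C5-C7 drops to a single bond.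

The one group changed is the substituent on C5: a cyclopropyl group in the cyclopropyl member, a methyl group in the methyl member. On the left-hand side it stands on an alkene carbon, and on the right-hand side on that same carbon as a ring atom bonded to N6 and C7, so on each side it sits directly on an atom whose bonds change.

Two reaction energies within 1.0 kcal/mol of each other are too close to call; otherwise the more negative one is named as the lower; one definition serves both members: right-hand side less left-hand side, taken between the separate, relaxed molecules of the two sides; the same structures, optimised at B3LYP-D3(BJ)/def2-SVP, are used for both kinds of energy, and the harmonic frequencies come from that level; what is compared throughout is the reaction energy at B3LYP-D3(BJ)/def2-SVP in the gas phase; the conditions behind a free energy are an ideal gas at 1 atm for each molecule, and 298.15 K; where two molecules become one, the free motion of two is traded for vibration in one, and the entropy so lost puts the reaction energy in free energy above the electronic one.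

In electronic energy, -42.8 kcal/mol is computed as the reaction energy of the cyclopropyl member, -44.8 kcal/mol as that of the methyl member, so that the methyl member lies 2.0 kcal/mol lower.

For the reaction energy in free energy the calculation returns -23.4 kcal/mol for the cyclopropyl member and -25.5 kcal/mol for the methyl member: the methyl member is lower in reaction energy by 2.1 kcal/mol.

The difference, the methyl member's reaction energy less the cyclopropyl member's, is itself a reaction energy: that of a formal exchange, the methyl member's reaction run forwards and the cyclopropyl member's run backwards.

On going from electronic energy to free energy the reaction energy of the cyclopropyl member shifts by +19.4 kcal/mol, the one of the methyl member by +19.3 kcal/mol; with its sign, the difference is -2.0 kcal/mol before and -2.1 kcal/mol after the change, 0.1 kcal/mol apart.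

For 300 counted pairs from 222 reactions of the class, a pair's difference changes by a median of 0.6 kcal/mol, against 19.1 kcal/mol for a reaction energy alone, both as sizes; in eight pairs out of ten the change is 1.0 kcal/mol or less; for the 235 pairs that can be ranked in electronic energy, the ranking in free energy is the same in 219, reversed in none and too close to call in 16; the pairs counted for the class include this pair.

Looking ahead to the next pair of this class, estimate the difference in free energy by the one in electronic energy; eight times out of ten the two lie within 1.0 kcal/mol; of the 235 ranked pairs the ranking survives in 219; for a single reaction energy the median shift is 19.1 kcal/mol: at least twice a difference's 0.6 kcal/mol; the 1.0 kcal/mol reflects how the differences scatter, not how accurate the harmonic treatment is.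

Held against that rule, this pair's difference changes by 0.1 kcal/mol, within the rule's 1.0 kcal/mol; and the methyl member keeps the lower reaction energy from electronic energy to free energy.

How often such an estimate holds was counted on some computed cases of the class; for further cases it may hold less often.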